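`CC(C)[C:6]1=[C:8](C(F)(F)F)[CH2:9][N:3]=[N:2][CH2:4]1>>CC(C)[C:6]([C:8](C(F)(F)F)=[CH2:9])=[CH2:4].[N:3]#[N:2]`

`CC(=O)OC[C:6]1=[C:8](C(F)(F)F)[CH2:9][N:3]=[N:2][CH2:4]1>>CC(=O)OC[C:6]([C:8](C(F)(F)F)=[CH2:9])=[CH2:4].[N:3]#[N:2]`

Taken from left to right as drawn, each of the two reactions is a retro-Diels-Alder loss of dinitrogen from a 3,6-dihydropyridazine to a diene.

Both the isopropyl member and the acetoxymethyl member start from a six-membered ring of four carbon atoms and two adjacent nitrogen atoms, with a trifluoromethyl group on one ring carbon. In the labelled drawings the ring runs C6, C8, C9, N3, N2, C4 and back to C6. Double bonds join C6 to C8 and N2 to N3, the trifluoromethyl group stands on C8, and C4 and C9 are methylene carbons. The right-hand side of each reaction holds two separate molecules: an open-chain diene and dinitrogen. The ring is gone. C9-N3 breaks and C4-N2 breaks. N2-N3 rises to a triple bond, the one bond of dinitrogen. C9-C8 rises to a double bond, C6-C4 rises to a double bond, and C8-C6 drops to a single bond, which gives the diene chain C4, C6, C8, C9 with C4 and C9 as its methylene ends. The one group that is changed is the group on C6: isopropyl, attached through its central carbon, in the isopropyl member, and acetoxymethyl, attached through its methylene carbon, in the acetoxymethyl member. On each side of each reaction it stands directly on C6, an atom of C6-C4 and C8-C6. Of the two broken bonds, C4-N2 starts at the neighbour of C6, and C9-N3 lies further off.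

Right-hand side less left-hand side, taken between the separate, relaxed molecules of the two sides: that is either member's reaction energy; two reaction energies within 1.0 kcal/mol of each other are too close to call; otherwise the more negative one is named as the lower; gas phase and electronic energy are common to the four reaction energies; at neither level is a structure relaxed again: reactants and products stand as optimised at B3LYP-D3(BJ)/def2-SVP.

The isopropyl member has a reaction energy of -27.9 kcal/mol at B3LYP-D3(BJ)/def2-SVP, the acetoxymethyl member one of -30.3 kcal/mol: a difference of 2.4 kcal/mol, and the acetoxymethyl member lies lower.

For the reaction energy at ωB97M-V/def2-TZVP the calculation returns -34.4 kcal/mol for the isopropyl member and -36.6 kcal/mol for the acetoxymethyl member: a difference of 2.2 kcal/mol, and the acetoxymethyl member lies lower.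

The difference, the acetoxymethyl member's reaction energy less the isopropyl member's, is what a formal exchange would cost or give: the acetoxymethyl member's reaction forwards together with the isopropyl member's backwards.

The step from B3LYP-D3(BJ)/def2-SVP to ωB97M-V/def2-TZVP changes the reaction energy of the isopropyl member by -6.5 kcal/mol and that of the acetoxymethyl member by -6.3 kcal/mol; the difference was -2.4 kcal/mol and becomes -2.2 kcal/mol: a change of 0.2 kcal/mol.

In this class, where 315 pairs of 253 reactions are counted, the median shift of a reaction energy is 4.5 kcal/mol in size, the median change of a difference 0.5 kcal/mol; eight in ten differences change by 1.2 kcal/mol or less; a lower member can be named at B3LYP-D3(BJ)/def2-SVP in 240 pairs: at ωB97M-V/def2-TZVP the same member is lower in 201, the other in none, and the call is too close in 39; this pair was itself counted for the class.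

On a further pair from this class, the difference at B3LYP-D3(BJ)/def2-SVP serves as the estimate at ωB97M-V/def2-TZVP, to within 1.2 kcal/mol eight times out of ten; the ranking is kept in 201 of 240 ranked pairs; single reaction energies are shifted at least twice as much, 4.5 kcal/mol against 0.5 kcal/mol in the median; what is measured is the change of level, not the error of either level.

This pair's own difference changes by 0.2 kcal/mol between the two settings, within the rule's 1.2 kcal/mol; the ranking is the same both times: the acetoxymethyl member lies lower at B3LYP-D3(BJ)/def2-SVP and at ωB97M-V/def2-TZVP.

How often such an estimate holds was counted on some computed cases of the class; for further cases it may hold less often.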